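How much does the barrier of this step differ from one level of theory to the next?

Let us take that slowly, beginning with the drawing. Here is the step: `CCCC(C)(C)[S@H+:7][SiH2-:5]>>CCCC(C)(C)[S:7][SiH3:5]`. Look at the left side. S7 carries three groups: a tertiary alkyl group, whose attached carbon bears two methyl groups and a propyl chain; the hydrogen H7; and the silicon Si5. S7 has a formal positive charge. Si5 has a formal negative charge and bears two hydrogens of its own. On the right side both formal charges are gone, and Si5 bears three hydrogens. So the Si5-H7 bond forms and the S7-H7 bond breaks, while the alkyl group stays on S7.

As drawn, from left to right, this step is a shift of a hydrogen from sulfur to silicon in the Lewis adduct of a silylene with a single thiol molecule, the second half of the insertion into the S-H bond, computed in the gas phase.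

Now to your question. The saddle point and the minima on both sides were optimised at B3LYP-D3(BJ)/def2-SVP, and every other level here is a single point on those geometries. That leaves several things open. What does going from the geometry's own level to each of the other two do to the barrier? How high is the barrier at each level? And what reaction energy belongs to each?

Keep one convention in mind from here on: the level is B3LYP-D3(BJ)/def2-SVP in the gas phase, the energies are given in electronic energy and a barrier is counted from the reactant at its lowest located minimum, unless something else is named.

Start with the shifts. Take the level that keeps the basis set and changes the functional: in electronic energy in the gas phase, the change from B3LYP-D3(BJ)/def2-SVP to ωB97X-D/def2-SVP//B3LYP-D3(BJ)/def2-SVP raises the barrier, counted from the reactant at its lowest located minimum, by 1.4 kcal/mol. Next comes the level that changes the basis set as well: in electronic energy in the gas phase, the change from B3LYP-D3(BJ)/def2-SVP to ωB97X-D/def2-TZVP//B3LYP-D3(BJ)/def2-SVP raises the barrier, counted from the reactant at its lowest located minimum, by 2.4 kcal/mol.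

Now the barriers themselves, in the same order of levels. For H7 to pass from S7 to Si5, the optimised saddle point stands at a barrier that comes to 18.8 kcal/mol in electronic energy above the reactant at its lowest located minimum at B3LYP-D3(BJ)/def2-SVP in the gas phase. The first single point on that same structure assigns the step a barrier that comes to 20.2 kcal/mol in electronic energy above the reactant at its lowest located minimum at ωB97X-D/def2-SVP//B3LYP-D3(BJ)/def2-SVP in the gas phase. The second single point assigns it a barrier that comes to 21.2 kcal/mol in electronic energy above the reactant at its lowest located minimum at ωB97X-D/def2-TZVP//B3LYP-D3(BJ)/def2-SVP in the gas phase.

Finally, compare the two ends of the path, the structure with both formal charges and the structure with none. The calculation assigns this pair a reaction energy of -41.0 kcal/mol in electronic energy between the reactant and the product, each at its lowest located minimum at B3LYP-D3(BJ)/def2-SVP in the gas phase. The first single points on those two minima come to a reaction energy of -43.8 kcal/mol in electronic energy between the reactant and the product, each at its lowest located minimum at ωB97X-D/def2-SVP//B3LYP-D3(BJ)/def2-SVP in the gas phase. The second set of single points comes to a reaction energy of -44.2 kcal/mol in electronic energy between the reactant and the product, each at its lowest located minimum at ωB97X-D/def2-TZVP//B3LYP-D3(BJ)/def2-SVP in the gas phase.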